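Seeing `[O:3]=[CH2:4]` next to `C=C[CH:8](C)[NH2:6]`, the forecaster pictured two hydrogens handed from the amine to the carbonyl group inside a ring of six reacting atoms. As drawn, the reaction is `[O:3]=[CH2:4].C=C[CH:8](C)[NH2:6]>>[OH:3][CH3:4].[H]/[N:6]=[C:8](\C)C=C`. C4-H8 forms and O3-H6 forms, while H8-C8 breaks and H6-N6 breaks. The products are `CO` and the imine `[H]/[N:6]=[C:8](\C)C=C`, in which the vinyl group and the methyl group remain on C8.

The forecaster reasoned that H8 would leave C8 with hydride character and that H6 would leave N6 with proton character. It reasoned that the nitrogen lone pair should feed electron density toward the stretching bond at C8, which should make this hydrogen easy enough to give away. The methyl and vinyl groups were expected to support positive character developing on C8. The forecaster thought that the unsubstituted carbonyl carbon should be a willing place for a hydride to land. Even so, the forecaster argued that two strong sigma bonds would have to be partly broken in one transition state between neutral closed-shell molecules, and that the barrier should therefore be high. The forecaster assumed that the two sides would lie close in energy, so it expected a central transition state. On the lengths, the forecaster expected the bond from C8 to its hydrogen to be stretched markedly. The bond from nitrogen to its hydrogen should, in the forecaster's view, be stretched by a smaller amount, since the oxygen would be a good acceptor for a proton.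

The RGD1 data set reports no path followed from this saddle point at a DFT level; it assigned the saddle point to this reaction with a trained classifier. The saddle point and the energies are the set's: electronic energies at B3LYP-D3/TZVP in the gas phase, each side as the set optimised it, each molecule on its own. Ours, at B3LYP-D3(BJ)/def2-SVP on the set's geometries, are the bond orders (Wiberg, IAO basis) and the IAO charges.

The geometry of the saddle point comes before the energies. The breaking carbon-hydrogen bond appears as H8-C8 at 1.55 Å at the transition state, with its forming counterpart C4-H8 at 1.26 Å. For this breaking bond, the forecast of 1.40 Å for H8-C8 was 0.15 Å too short, which counts as a hit. On the other side of the ring the optimised structure has H6-N6 at 1.08 Å and O3-H6 at 1.53 Å. The forecast of 1.20 Å for H6-N6 was 0.12 Å too long, which counts as a hit.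

The bond orders describe the same picture in another measure. Within the pair of bonds to H8, H8-C8 has made 68% of its change in bond order, and C4-H8 has made 64% of its change in bond order. Within the pair of bonds to H6, H6-N6 has made 24% of its change in bond order, and O3-H6 has made 22% of its change in bond order. Comparing the two breaking bonds, at the transition state, H6-N6 is less advanced than H8-C8. The two bonds of the heavy-atom frame show C8-N6 with a bond order of 1.33 at the transition state and C4-O3 with a bond order of 1.34. This spread among the bonds is condensed into a synchronicity of 0.68 at the transition state. Averaged over the ring, the four forming and breaking bonds have made 45% of their change in bond order on average at the transition state. As to where the saddle point lies between the two sides, the blind forecast that the transition state would be central holds: this is a central transition state.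

The energies come next. The balance of the two sides is a reaction energy of -3.3 kcal/mol. The back reaction faces a reverse barrier above the separate products that comes to 26.5 kcal/mol. In the forward direction the calculation finds a 23.2 kcal/mol barrier above the separate reactants. Here the blind forecast of 37.0 kcal/mol for the barrier was 13.8 kcal/mol too high.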